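What the forecaster could see: the two structures, the bonds that change, the level, the medium and what was asked. What it could not see: any number of the calculation, so no energy, no distance and no bond order.

The step as drawn, with labels on the reacting atoms: `Clc1ccc([CH:5]=[N+:6]=[N-:1])cc1.C1CC1[C:3]#[CH:2]>>Clc1ccc([C@@H:5]2[N:6]=[N:1][C:3](C3CC3)=[CH:2]2)cc1`.

The step drawn here, read from left to right, is a 1,3-dipolar cycloaddition of a diazo compound to an alkyne.

Partner A is `[N-:1]=[N+:6]=[CH:5]c1ccc(Cl)cc1`, which bears N1, C5 and N6, and partner B is `[CH:2]#[C:3]C1CC1`, which bears C2 and C3.

Reading the drawing first. C5 is the diazo carbon and carries one hydrogen and the para-chlorophenyl ring. N6 is the central nitrogen of the diazo group and N1 is its terminal nitrogen. In partner B, C2 is the terminal alkyne carbon with its hydrogen, and C3 bears the cyclopropyl group. Two bonds form, C5-C2 and N1-C3. C5-N6 drops to a single bond. The drawn product is a ring of five atoms, running C5, N6, N1, C3, C2. It has a double bond between N1 and N6 and another between C3 and C2, and C5 is now a saturated ring carbon that keeps its aryl group and its hydrogen.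

Now the forecast. From the structures alone, the forecaster reasoned that the diazo carbon C5 would be the nucleophilic end of the dipole. It reasoned that C2 would hold the largest coefficient of the alkyne's empty orbital. The forecaster concluded that the carbon-carbon interaction would dominate. It expected an asynchronous transition state, with the C5-C2 distance shorter and the N1-C3 distance longer. The forecaster thought that the aryl group would spread the charge on C5 only modestly. It judged that the chlorine would be too remote to affect the barrier. The forecaster thought that the new bonds and the conjugated ring would make the step strongly exothermic. It inferred that the transition state would be early, with both forming bonds still long. Out of all this it guessed one barrier above the complex and one distance for each forming bond.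

Time to open the calculation, geometry before anything else. At the transition state the reacting atoms form a ring of five atoms. For the carbon-carbon contact, the optimised structure has a C5-C2 distance of 2.22 Å at the transition state.

The forecast of 2.20 Å for C5-C2 came out 0.02 Å too short, which counts as a hit.

The nitrogen-carbon contact comes next, with an N1-C3 distance of 2.32 Å.

The forecast of 2.55 Å for N1-C3 came out 0.23 Å too long.

Where the path ends the ring is closed, with a C5-C2 distance of 1.50 Å at the product end of the path and an N1-C3 distance of 1.44 Å.

Distances are one measure, and bond orders are the other. Bond orders are Wiberg bond orders in the IAO basis and charges are IAO charges, at B3LYP-D3(BJ)/def2-SVP. The saddle point has a C5-C2 bond order of 0.30 at the transition state and an N1-C3 bond order of 0.25. Around the ring, the bonds of the two partners stand at a C5-N6 bond order of 1.26, a C2-C3 bond order of 2.52 and an N1-N6 bond order of 2.28.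

How far have the forming bonds come at this point? C5-C2 has covered 30% of the way to its product bond order, and N1-C3 has covered 23% of the way to its product bond order. The two forming bonds have made 26% of their change in bond order on average, with a synchronicity of 0.87 at the transition state. Along the path the bonds change in one stage.

On the position of the saddle point along the path: the blind forecast that the transition state would be early holds: this is an early transition state.

Does charge pass between the partners there? Partner A has given up 0.08 e of charge at the transition state, and partner B has taken up 0.08 e of charge at the transition state.

Now the frontier orbitals of the separate partners. Partner A has the HOMO of partner A at -5.7 eV at B3LYP-D3(BJ)/def2-SVP and the LUMO of partner A at -1.8 eV at B3LYP-D3(BJ)/def2-SVP. Partner B has the HOMO of partner B at -6.8 eV at B3LYP-D3(BJ)/def2-SVP and the LUMO of partner B at 0.9 eV at B3LYP-D3(BJ)/def2-SVP. Which pairing of filled and empty orbital lies closer? The gap from the HOMO of partner B to the LUMO of partner A at B3LYP-D3(BJ)/def2-SVP, 5.0 eV, is smaller than the gap from the HOMO of partner A to the LUMO of partner B at B3LYP-D3(BJ)/def2-SVP, 6.6 eV.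

Energies come last. Here the level is ωB97M-V/def2-TZVP//B3LYP-D3(BJ)/def2-SVP in the gas phase, energies are told in electronic energy and a barrier is measured from the complex of the two partners, save where something else is named. The step as a whole comes with a -49.2 kcal/mol reaction energy between the minima at the two ends of the path, in electronic energy at ωB97M-V/def2-TZVP//B3LYP-D3(BJ)/def2-SVP in the gas phase. And how high is the pass on the way there? The partners have to clear a barrier that comes to 20.3 kcal/mol above the complex of the two partners, in electronic energy at ωB97M-V/def2-TZVP//B3LYP-D3(BJ)/def2-SVP in the gas phase.

The blind forecast of 17.0 kcal/mol for the barrier in electronic energy above the complex of the two partners at ωB97M-V/def2-TZVP//B3LYP-D3(BJ)/def2-SVP in the gas phase came out 3.3 kcal/mol too low.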